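Let us begin with what the drawing gives us. On the left of the board we have `C[c:4]1o[c:3](C)[cH:8][cH:7]1`, a five-membered ring that holds one oxygen atom. C3 and C4 both stand next to that oxygen, and each of them carries a methyl group. C7 and C8, the two carbons between them, carry hydrogen. Beside it we have `C/[N:1]=[CH:5]/C1CC1`. Here C5 and N1 are joined by a double bond; C5 carries a cyclopropyl group and one hydrogen, and N1 carries a methyl group. Every atom that is going to take a new bond has a substituent on it.

Now we join the two molecules. C4-C5 forms and C3-N1 forms, and the oxygen stays as a bridge between C3 and C4. In the product C7-C8 rises to a double bond and C5-N1 drops to a single bond, while C4-C7 and C8-C3 drop to single bonds. At the transition state the reacting atoms make a ring of six atoms.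

Where, then, is the fork? Both paths make these same bonds. They go by different names, endo and exo, with the cyclopropyl group as the reference group. The endo path leads to `CN1[C@@H](C2CC2)[C@@]2(C)C=C[C@]1(C)O2`, and the exo path leads to `CN1[C@@H](C2CC2)[C@]2(C)C=C[C@@]1(C)O2`.

What would one expect from the structures alone? The forecaster reasoned that the second molecule had no conjugating group to reward the endo arrangement. The forecaster argued that the cyclopropyl group would cost more repulsion in the endo position than the methyl group on N1 would cost in its place. The forecaster expected that the exo path would have the lower barrier. The forecaster guessed a figure for the gap, and it reasoned that the size difference between the two groups would set that figure.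

Before we write an energy on the board, unless something else is named, barriers are counted from the separated molecules and given in electronic energy, in the gas phase, at ωB97M-V/def2-TZVP//B3LYP-D3(BJ)/def2-SVP. The blind forecast that the exo path would have the lower barrier holds: the barrier in electronic energy above the separated molecules at ωB97M-V/def2-TZVP//B3LYP-D3(BJ)/def2-SVP in the gas phase on the endo path, 31.8 kcal/mol, is higher than that on the exo path, 28.1 kcal/mol. And the size of the separation: the blind forecast of 1.5 kcal/mol for the gap by which the exo path would lie below the other, both barriers taken in electronic energy above the separated molecules at ωB97M-V/def2-TZVP//B3LYP-D3(BJ)/def2-SVP in the gas phase, came out 2.2 kcal/mol too small.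

The exo path is favoured over the endo path, of the paths computed. Put in one number, the barrier in electronic energy above the separated molecules at ωB97M-V/def2-TZVP//B3LYP-D3(BJ)/def2-SVP in the gas phase of the exo path lies 3.7 kcal/mol below that of the endo path.

Let us walk up each path to its saddle point. The optimised endo structure has 1.94 Å for C4-C5 and 2.15 Å for C3-N1 at the endo transition state. The optimised exo structure has 2.09 Å for C4-C5 and 1.95 Å for C3-N1 at the exo transition state. We want to know how far each new bond has come, and here by bond order is meant the Wiberg bond order in the IAO basis, at B3LYP-D3(BJ)/def2-SVP. For C4-C5 across the two paths, the share of its change in bond order that C4-C5 has made at the endo transition state, 58%, is larger than that at the exo transition state, 50%. Turning to C3-N1, the share of its change in bond order that C3-N1 has made at the endo transition state, 40%, is smaller than that at the exo transition state, 50%. Within the exo structure, C4-C5 and C3-N1 are about equally far along at the exo transition state. Where on the path do the two saddle points stand? The transition state is central in both paths.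

Does the C4-C5 distance at the transition state go along with the barrier here?

In this pair the lower barrier in electronic energy above the separated molecules at ωB97M-V/def2-TZVP//B3LYP-D3(BJ)/def2-SVP in the gas phase goes with the longer C4-C5 distance at the transition state.

Now the reaction energies. In the calculation, the reaction energy in electronic energy between the separate, relaxed molecules of the two sides at ωB97M-V/def2-TZVP//B3LYP-D3(BJ)/def2-SVP in the gas phase on the endo path, -2.4 kcal/mol, is higher than that on the exo path, -4.0 kcal/mol. To close, we put the two saddle points side by side once more: the barrier in electronic energy above the separated molecules at B3LYP-D3(BJ)/def2-SVP in the gas phase on the exo path, 25.8 kcal/mol, is lower than that on the endo path, 29.8 kcal/mol.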